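The bonds to be made and broken are read from the labelled reaction `C[C:1]#[N+:9][C-:5](c1ccc(C(F)(F)F)cc1)[CH:3]=[CH2:4]>>C[C:1]1=[N:9][C:5](c2ccc(C(F)(F)F)cc2)=[CH:3][CH2:4]1`. As drawn, from left to right, this step is a 1,5-electrocyclisation of a C-vinyl nitrile ylide. The reactant is an open chain of five atoms, running C4, C3, C5, N9, C1, and it carries two formal charges: plus on N9 and minus on C5. A triple bond joins C1 to N9, and a double bond joins C3 to C4. The product is an uncharged five-membered ring with one nitrogen atom in it. The one new bond is C1-C4, which links the two ends of the chain, and no bond is broken outright. C1-N9 goes from triple to double. C3-C4 drops to a single bond, and C5-C3, single in the reactant, rises to a double bond. The formal charges on N9 and C5 are absent from the product side. C1 carries a methyl group, and C4 is a methylene end with two hydrogens. C3 bears one hydrogen. C5 bears a phenyl ring with a trifluoromethyl group in the para position. On the product side, C4 is the one ring atom without a double bond. Both sides contain the same atoms, so the two structures are isomers, and nothing is lost or taken up in the step. In this class one molecule becomes another; the level is B3LYP-D3(BJ)/def2-SVP in the gas phase, for geometries and harmonic frequencies too; a reaction energy here is the product side's energy less the reactant side's, taken between the reactant and the product, each at its lowest located minimum. This step has an electronic reaction energy of -42.7 kcal/mol; with zero-point energy it stands at -40.8 kcal/mol: a correction of +1.9 kcal/mol. Zero-point energy is what vibrations hold even at absolute zero; the number of molecules stays the same, so no free motion is traded for vibration: the correction comes from vibrations that have grown stiffer or softer. Across all classes, over 14,077 computed steps in which one molecule becomes another (none larger than 26 non-hydrogen atoms), the corrections centre on a median of 0.0 kcal/mol, with four in five between -0.9 kcal/mol and +1.8 kcal/mol; for any such step of a class not counted here the electronic reaction energy stands as the estimate; margin 1.8 kcal/mol. In this one class 99 steps are counted: median correction +1.9 kcal/mol, four fifths of them between +1.6 kcal/mol and +2.1 kcal/mol; this step's own correction lies inside that range. Knowing the class sharpens the estimate: add 1.9 kcal/mol to the electronic reaction energy of a further step to reach the one with zero-point energy, margin 0.3 kcal/mol, that range's farthest reach from its median; the two margins come from how far the corrections scatter; the error of the level itself is in neither. Here the rule by the count of molecules leaves -42.7 kcal/mol as it stands, and the calculation gives -40.8 kcal/mol: a gap of 1.9 kcal/mol, outside that rule's margin of 1.8 kcal/mol. The class's rule on this step: -42.7 kcal/mol plus 1.9 kcal/mol gives -40.8 kcal/mol, which is the computed value to the tenth; the nearer estimate is the class's. With the geometries unchanged, a better level, ωB97M-V/def2-TZVP, gives this step an electronic reaction energy of -52.1 kcal/mol.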